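The question is which bonds change in the step `[NH:3]=[CH2:7].C[NH:9][CH:8]1C[C:4]1=O>>C/[N:9]=[CH:8]/C[C:4](=O)[CH2:7][NH2:3]`, and what barrier that step has.

The smaller molecule is methanimine: N3 bears one hydrogen and is double-bonded to C7, a methylene end with two hydrogens. The other molecule is a cyclopropanone, whose three-membered ring holds C4, C8 and one unlabelled methylene carbon. C4 is the carbonyl carbon and bears the oxygen. C8, its neighbour in the ring, bears one hydrogen and the amine nitrogen N9. N9 in turn bears a methyl group and the hydrogen H9. The step brings the two molecules into one chain.

The steps of its class are taken from two public data sets and computed anew: those in which the same pattern of bonds between the same elements forms, breaks and changes in order.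

Two bonds form in this step and two break. C4-C8, a bond of the three-membered ring, breaks, so the ring opens. C7-C4 forms and joins the methylene end of the imine to the carbonyl carbon. N9-H9 breaks and N3-H9 forms, so H9 is lost from the amine nitrogen and is bound to the imine nitrogen. C8-N9 rises to a double bond, and C7-N3 drops to a single bond. At the saddle point the reacting atoms C4, C8, N9, H9, N3 and C7 form a ring of six atoms.

The product is an open chain. C4 is now a ketone carbon between two methylene groups, C7 and the former ring carbon. C8 bears its hydrogen and is the carbon of a new imine whose nitrogen N9 bears the methyl group. N3 is now a primary amine nitrogen with two hydrogens.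

On geometries from B3LYP-D3(BJ)/def2-SVP throughout: electronic energies in the gas phase, with barriers from the separated molecules.

The barrier of this step: 30.3 kcal/mol at M06-2X/def2-TZVP; 31.7 kcal/mol at ωB97M-V/def2-TZVP; the move, +1.4 kcal/mol.

Over 88 steps of the class, computed alike, that change has a median of +1.9 kcal/mol; its middle eight tenths run from +0.4 kcal/mol to +2.6 kcal/mol: this step lies inside that span.

The barrier at M06-2X/def2-TZVP with the class's median added came within 1.5 kcal/mol of the barrier at ωB97M-V/def2-TZVP in eight of ten or more of these steps: allow for as much on a next step of the class.

On this step itself 30.3 kcal/mol with the median added gives 32.2 kcal/mol, 0.5 kcal/mol from the 31.7 kcal/mol at ωB97M-V/def2-TZVP: within that allowance; taken as it is, the barrier at M06-2X/def2-TZVP misses that at ωB97M-V/def2-TZVP by 1.4 kcal/mol; this step is itself among the 88 steps counted.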